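The substrate has an ethyl ester on one end of the chain, a methyl group on the other and two double bonds in between, and the product is drawn beside it: `CCOC(=O)/[CH:4]=[CH:1]/[CH2:7][CH2:6]/[CH:3]=[CH:8]/C>>CCOC(=O)[C@H:4]([C@@H:8](C)[CH:3]=[CH2:6])[CH:1]=[CH2:7]`. C4 and C1 make up the double bond next to the ester, whose carbonyl carbon is joined straight to C4. C3 and C8 make up the other double bond, with the methyl group on C8. Both double bonds are drawn trans. Between them lie two methylene carbons, C7 on the C1 side and C6 on the C3 side. Neither side of the reaction is drawn with a ring. This is the layout I look for in a Cope rearrangement: six carbons in a row, with a double bond at each end of the row.

Reading across to the product, the two ends of the row meet: C8-C4 forms. The middle of the row comes apart: C6-C7 breaks. The double bonds shift along in the same step: C3-C6 rises to a double bond, C7-C1 rises to a double bond, C8-C3 drops to a single bond and C1-C4 drops to a single bond. That leaves two vinyl groups, one on C4 and one on C8, with C7 and C6 as their methylene ends. C4 now carries the ester group, a vinyl group, a hydrogen and C8. C8 carries the methyl group, a vinyl group, a hydrogen and C4. The product is drawn with two neighbouring stereocentres, C4 and C8, each with a set configuration.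

In the calculation the reacting atoms at the saddle point form a ring of six atoms, a chair, with the ester carbonyl group s-cis to the reacting double bond beside it. How high is the pass over that chair?

No structure was relaxed in a solvent: each number there rests on single points at the gas-phase geometries and is set against the gas phase; energies are electronic, at B3LYP-D3(BJ)/def2-SVP, the barrier counted from the minimum at the reactant end of the path; 0.5 kcal/mol or less counts as about the same. This rearrangement has a barrier of 32.2 kcal/mol in the gas phase. The conductor-like model raises the barrier by 0.1 kcal/mol in acetonitrile and raises it by 0.1 kcal/mol in toluene: both count as about the same as in the gas phase. SMD raises the barrier by 1.0 kcal/mol in acetonitrile and raises it by 1.2 kcal/mol in toluene. Between the conductor-like model and SMD the barrier differs most for toluene: by 1.1 kcal/mol, SMD's being the higher. By charge is meant the IAO charge. The labelled atoms are C4, which bears the ester group, then C1, C7, C6, C3 and C8, which bears the methyl group; at them C8-C4 forms, C6-C7 breaks, C3-C6 and C7-C1 each rise to a double bond, and C8-C3 and C1-C4 each drop to a single bond. The labelled atoms bear about as much charge, whatever its sign, at the transition state as at the reactant end of the path. Of every 100 steps computed alike whose labelled atoms bear about as much charge, signs aside, at the transition state, acetonitrile in the conductor-like model lowers the barrier in 51, leaves it about the same in 33 and raises it in 16: this step is one of the 33 with about the same barrier; in SMD acetonitrile raises this step's barrier.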